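Note to self: read this one forward, structures first. The forecaster could see the drawn structures, which bonds change, the level, the medium and the question asked; it could see no number of the calculation, whether energy, length or charge. The step as drawn is `C/[N:8]=[N+:2](\C)[N-:1]c1cccc(Cl)c1.Br[C:4]#[CH:9]>>C[N:8]1[N:2](C)[N:1](c2cccc(Cl)c2)[C:4](Br)=[CH:9]1`. As drawn, from left to right, this step is a 1,3-dipolar cycloaddition of an azimine to an alkyne. Partner A is `C/[N:8]=[N+:2](\C)[N-:1]c1cccc(Cl)c1`, which bears N1, N2 and N8, and partner B is `[CH:9]#[C:4]Br`, which bears C4 and C9.

Reading partner A off the drawing: the three nitrogens form a chain, N8, N2, N1. N8 carries a methyl group and is drawn double-bonded to N2. N2 carries the second methyl group and the formal positive charge. N1 carries the formal negative charge and the aryl ring, whose chlorine stands in the meta position. In partner B, C4 carries the bromine, C9 carries the hydrogen, and a triple bond joins them. Two bonds form, N8-C9 and N1-C4, and they close a five-membered ring of N8, N2, N1, C4 and C9. In the product, C9-C4 is drawn as a double bond, and N8-N2 and N2-N1 are drawn as single bonds.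

Now the forecaster's reasoning. It expected N1-C4 to stay the longer of the two contacts. It pictured the aryl ring shielding N1 and delocalising its charge. It reasoned that the bromine-bearing C4 would have to be approached past both substituents. The forecaster thought N8 and C9 would meet more easily, with only a methyl group and a hydrogen in the way. The forecaster argued that turning a pi bond and a dipole into two sigma bonds should make the step strongly exergonic. It inferred that the transition state should be early, with both forming bonds still long. For the height, it expected a low electronic barrier for so reactive a dipole. The forecaster reasoned that joining two molecules would add a free-energy cost from lost translational and rotational freedom. It concluded on one figure for the free-energy barrier from those two terms.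

Now the calculation. The saddle point has a single imaginary frequency of 344i cm-1, and along the path the bonds change in one stage. Take N8-C9 now: the optimised structure has N8-C9 at 2.06 Å at the transition state; the forecast of 2.15 Å for N8-C9 came out 0.09 Å too long, which counts as a hit. The second new bond stands with N1-C4 at 2.27 Å. The forecast of 2.35 Å for N1-C4 came out 0.08 Å too long, which counts as a hit. For scale, the two new bonds end up with N8-C9 at 1.39 Å at the product end of the path and N1-C4 at 1.44 Å.

How far have the bonds come? The charges are IAO charges and the bond orders are of Wiberg's kind, in the IAO basis, at B3LYP-D3(BJ)/def2-SVP. The saddle point carries an N8-C9 bond order of 0.37 at the transition state and an N1-C4 bond order of 0.27. The three bonds of the old framework stand with an N8-N2 bond order of 1.31, a C9-C4 bond order of 2.46 and an N2-N1 bond order of 1.30. N8-C9 has covered 32% of the way to its product bond order, and N1-C4 has covered 27% of the way to its product bond order. On average the two forming bonds stand at 29% of their change in bond order. The blind forecast that the transition state would be early holds: this is an early transition state.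

Next, the electrons. Partner A has given up 0.10 e of charge at the transition state, and partner B has taken up 0.10 e of charge at the transition state. Partner A brings the HOMO of partner A at -5.6 eV at B3LYP-D3(BJ)/def2-SVP and the LUMO of partner A at -1.7 eV at B3LYP-D3(BJ)/def2-SVP. Partner B brings the HOMO of partner B at -7.4 eV at B3LYP-D3(BJ)/def2-SVP and the LUMO of partner B at 0.0 eV at B3LYP-D3(BJ)/def2-SVP. Across the pair, the gap from the HOMO of partner A to the LUMO of partner B at B3LYP-D3(BJ)/def2-SVP, 5.6 eV, and the gap from the HOMO of partner B to the LUMO of partner A at B3LYP-D3(BJ)/def2-SVP, 5.7 eV, are about the same.

Energies now. What follows is free energy (low modes after Grimme, 1 M) at ωB97M-V/def2-TZVP on geometries from B3LYP-D3(BJ)/def2-SVP in the gas phase wherever nothing else is named, with each barrier counted from the separated molecules. The cost of bending each partner into its saddle-point shape comes next: the electronic distortion energy of partner A at B3LYP-D3(BJ)/def2-SVP in the gas phase, 7.8 kcal/mol, is smaller than that of partner B, 12.5 kcal/mol. The 7.8 kcal/mol of electronic energy to distort partner A, the 12.5 kcal/mol of electronic energy to distort partner B and the electronic interaction energy of -12.1 kcal/mol between them add up to the barrier of 8.2 kcal/mol in electronic energy above the separated molecules at B3LYP-D3(BJ)/def2-SVP in the gas phase. The step as a whole comes to a -54.7 kcal/mol reaction energy in free energy (low modes after Grimme, 1 M) between the separate, relaxed molecules of the two sides at ωB97M-V/def2-TZVP//B3LYP-D3(BJ)/def2-SVP in the gas phase. The climb itself, in the calculation, is a barrier of 24.0 kcal/mol in free energy (low modes after Grimme, 1 M) above the separated molecules at ωB97M-V/def2-TZVP//B3LYP-D3(BJ)/def2-SVP in the gas phase. The blind forecast of 24.0 kcal/mol for the barrier in free energy (low modes after Grimme, 1 M) above the separated molecules at ωB97M-V/def2-TZVP//B3LYP-D3(BJ)/def2-SVP in the gas phase came out exactly right, which counts as a hit.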